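Exam question: follow the step `Clc1cccc([N:3]=[N+:9]=[N-:4])c1.C[C:1](C)=[CH:5]CC#N>>C[C:1]1(C)[N:3](c2cccc(Cl)c2)[N:9]=[N:4][C@@H:5]1CC#N` from the two reactants to the ring, and state where its transition state lies and how high its barrier stands.

The answer starts from the structures. In the azide, N3 carries the chlorophenyl ring, N9 is the central nitrogen and N4 is the terminal one. The chlorine stands meta to the azide group on that ring. In the alkene, C1 carries two methyl groups, and C5 carries one hydrogen and a methylene group that bears the cyano group. Two bonds form, N3-C1 and N4-C5, so the nitrogen with the aryl ring ends up on the carbon with the two methyl groups, and the terminal nitrogen ends up on the carbon with the side chain. The carbon-carbon double bond C1-C5 drops to a single bond, and N3-N9 drops to a single bond as well. The product is a ring of five atoms. It runs from C1 through N3, N9 and N4 to C5 and back to C1, with C1 still holding both methyl groups, N3 still holding the aryl ring, and a double bond between N9 and N4.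

As drawn, from left to right, this step is a 1,3-dipolar cycloaddition of an azide to an alkene.

The path runs in one stage. The setting, unless another is named: electronic energy, B3LYP-D3(BJ)/def2-SVP, the gas phase, with a barrier measured from the complex of the two partners. By bond order is meant the Wiberg bond order in the IAO basis.

The two pairs of atoms to watch are N3 with C1 and N4 with C5. In the calculation, the point at 4% of the stretch of the path in which the bonds change has an electronic energy at B3LYP-D3(BJ)/def2-SVP in the gas phase of 14.4 kcal/mol above the complex of the two partners, with 2.55 Å for N3-C1 (bond order 0.06), 2.52 Å for N4-C5 (0.07).

Where does the transition state lie? The transition state lies at 40% of the stretch of the path in which the bonds change.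

What are the two distances and bond orders there? The point at 40% of the stretch of the path in which the bonds change has an electronic energy at B3LYP-D3(BJ)/def2-SVP in the gas phase of 21.5 kcal/mol above the complex of the two partners, with 2.25 Å for N3-C1 (bond order 0.26), 2.09 Å for N4-C5 (0.38).

How high is the barrier? The calculation gives a 21.5 kcal/mol barrier at B3LYP-D3(BJ)/def2-SVP in the gas phase, in electronic energy, above the complex of the two partners. Beside it stands a 25.7 kcal/mol barrier at ωB97M-V/def2-TZVP//B3LYP-D3(BJ)/def2-SVP in the gas phase, in electronic energy, above the complex of the two partners.

How far have the forming bonds come at the transition state? Early or late is judged here by the bond orders: on average the two forming bonds have come 34% of their way at the transition state (early under 40%, late over 60%), which makes it early; the place on the way, in per cent of the stretch, is a second measure.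

Toward the ring, the atoms to look at are again N3, C1, N4 and C5. The point at 99% of the stretch of the path in which the bonds change has an electronic energy at B3LYP-D3(BJ)/def2-SVP in the gas phase of 6.6 kcal/mol below the complex of the two partners, with 1.65 Å for N3-C1 (bond order 0.84), 1.51 Å for N4-C5 (0.96).

From the point at 99% of that stretch the energy has 9.8 kcal/mol yet to fall to the minimum at the product end of the path. The step has a reaction energy of -16.4 kcal/mol at B3LYP-D3(BJ)/def2-SVP in the gas phase, in electronic energy, between the minima at the two ends of the path.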